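Let me begin with what the forecaster had. It saw the structures, the bonds that change, the level and the medium. It saw no number of the calculation.

Here is the step: `n1(nnc(-c2[c:5](ccnc2)[Cl:9])n1)-c1cccc(C#N)c1.c1[n-:3]ccc1>>c1c(-n2nc(-c3cncc[c:5]3-[n:3]3cccc3)nn2)cc(C#N)cc1.[Cl-:9]`. As drawn, the step is an attack by an anion at a halogen-bearing aromatic carbon.

I read the drawing myself. C5 belongs to the pyridine ring and bears Cl9. The ring carbon next to C5 carries the tetrazole, and the tetrazole carries a phenyl ring with the cyano group. In the product, N3 of the pyrrole ring sits on C5 and chloride stands alone. So C5-N3 forms and C5-Cl9 breaks.

Now the forecaster's reasoning. The forecaster reasoned that the ring nitrogen and the tetrazole would take up the incoming charge. It thought the pyrrolide a modest nucleophile because its charge would be spread over its ring. It thought chloride a good leaving group in the gas phase. The forecaster expected the two partners to bind each other, and it expected part of that binding to be lost at the saddle point. It reasoned that the activation of the ring should offset part of that cost. It then judged how high the barrier should be. For the geometry, the forecaster reasoned that Cl9 would begin to depart only once N3 was substantially bound. It expected C5-Cl9 to be stretched at the transition state and C5-N3 to be partly formed.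

I turn to the calculation: the scale is gas-phase electronic energy, from the two partners' complex. The origin of both energies and geometries is OrbMol v2, a neural network potential.

I commit to the height of the barrier now. The step faces an 11.0 kcal/mol barrier. The blind guess of 14.0 kcal/mol for the barrier lay 3.0 kcal/mol too high. For the whole step I note a reaction energy that comes to -36.9 kcal/mol between the two end minima, with the products still together as one complex. The start is one located arrangement of the partners, in one conformer, which need not be the lowest.

Next I check the charge between the partners. Charges and Wiberg bond orders come from GFN2-xTB. The pyrrolide has given up electron density at the transition state, and the substrate has taken up electron density at the transition state.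

The new bond comes next. As a reference I take a C5-N3 distance of 1.41 Å at the product end of the path. The optimised structure carries a bond order of 0.35 for C5-N3 in the transition structure and a C5-N3 distance of 2.08 Å at the saddle point. The guess of 1.85 Å for C5-N3 was 0.23 Å too short.

Now the bond that breaks. Its reference is a C5-Cl9 distance of 1.72 Å at the path's start. The same structure carries a bond order of 0.93 for C5-Cl9 at the transition state and a C5-Cl9 distance of 1.77 Å in the transition structure. The forecast of 2.05 Å for C5-Cl9 came out 0.28 Å too long. The potential stands in for ωB97M-V/def2-TZVPD. The energy of the saddle point was lowered by three tenths of a kcal/mol, to agree with DFT on steps of this kind.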